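What has to be made here, and what has to be broken? In `CS(=O)(=O)[N:6]=[N+:9]=[N-:3].c1cc(C[C:7]#[CH:8])co1>>CS(=O)(=O)[n:6]1[n:9][n:3][c:7](Cc2ccoc2)[cH:8]1`, two bonds form, N6-C8 and N3-C7, and the drawing marks no bond as broken. N6 carries the sulfonyl group, N3 is the far end of the azide, and N9 stands between them. C8 is the terminal alkyne carbon, and C7 carries the methylene group that leads to the furan ring. The product holds a five-membered ring of three nitrogens and two carbons. As drawn, from left to right, this step is a 1,3-dipolar cycloaddition of an azide to an alkyne.

How high is the barrier of this step? The sceptic cannot accept an answer before two other questions are settled: which kind of energy is being quoted, and counted from where? Any number needs a convention, and here that is the setting, unless another is named: electronic energy, ωB97M-V/def2-TZVP//B3LYP-D3(BJ)/def2-SVP, the gas phase, with a barrier measured from the separated molecules. On that footing the calculation finds a barrier that comes to 19.4 kcal/mol above the separated molecules, in electronic energy at ωB97M-V/def2-TZVP//B3LYP-D3(BJ)/def2-SVP in the gas phase.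

What happens once the nuclei are allowed their zero-point motion? The saddle point then stands at a barrier that comes to 20.1 kcal/mol above the separated molecules, in electronic energy with zero-point energy at ωB97M-V/def2-TZVP//B3LYP-D3(BJ)/def2-SVP in the gas phase. Is that shift worth attention? At B3LYP-D3(BJ)/def2-SVP in the gas phase, electronic energy with zero-point energy in place of electronic energy moves the barrier, counted from the separated molecules, by 0.7 kcal/mol: the two values count as about the same.

The enthalpy of activation is the heat that has to be supplied at constant pressure to carry the starting point to the transition state. Its value here is a barrier that comes to 19.8 kcal/mol above the separated molecules, in enthalpy at ωB97M-V/def2-TZVP//B3LYP-D3(BJ)/def2-SVP in the gas phase. At B3LYP-D3(BJ)/def2-SVP in the gas phase, enthalpy in place of electronic energy moves the barrier, counted from the separated molecules, by 0.4 kcal/mol: the two values count as about the same.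

Free energy is the next thing to test. Its harmonic form gives a barrier that comes to 32.2 kcal/mol above the separated molecules, in free energy (harmonic, 1 atm) at ωB97M-V/def2-TZVP//B3LYP-D3(BJ)/def2-SVP in the gas phase. How far has the number moved? At B3LYP-D3(BJ)/def2-SVP in the gas phase, free energy (harmonic, 1 atm) in place of electronic energy raises the barrier, counted from the separated molecules, by 12.8 kcal/mol.

Does the handling of the low modes matter? Grimme's treatment gives a barrier that comes to 33.5 kcal/mol above the separated molecules, in free energy (low modes after Grimme, 1 atm) at ωB97M-V/def2-TZVP//B3LYP-D3(BJ)/def2-SVP in the gas phase. And the standard state? Changing it gives a barrier that comes to 30.4 kcal/mol above the separated molecules, in free energy (harmonic, 1 M) at ωB97M-V/def2-TZVP//B3LYP-D3(BJ)/def2-SVP in the gas phase. With both choices made, the calculation has a barrier that comes to 31.6 kcal/mol above the separated molecules, in free energy (low modes after Grimme, 1 M) at ωB97M-V/def2-TZVP//B3LYP-D3(BJ)/def2-SVP in the gas phase.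

All of these count from the separated molecules. Is there a second place to start the count? From there, the calculation has a barrier that comes to 25.2 kcal/mol above the complex of the two partners, in electronic energy at ωB97M-V/def2-TZVP//B3LYP-D3(BJ)/def2-SVP in the gas phase. Free energy from the same zero gives a barrier that comes to 25.9 kcal/mol above the complex of the two partners, in free energy (harmonic, 1 atm) at ωB97M-V/def2-TZVP//B3LYP-D3(BJ)/def2-SVP in the gas phase.

How far apart do the two zeros lie at the geometry level? There, counted from the complex of the two partners the barrier in electronic energy at B3LYP-D3(BJ)/def2-SVP in the gas phase is 9.9 kcal/mol higher than counted from the separated molecules. The depth of the complex is no sharp number here: in a double-zeta basis close partners borrow each other's basis functions, and that lowers both the complex and the transition state by a few kcal/mol against the separated molecules.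

Where does the step lead? The step has a reaction energy of -62.1 kcal/mol between the minima at the two ends of the path, in electronic energy at ωB97M-V/def2-TZVP//B3LYP-D3(BJ)/def2-SVP in the gas phase. The same step shows a reaction energy of -59.7 kcal/mol between the minima at the two ends of the path, in electronic energy at B3LYP-D3(BJ)/def2-SVP in the gas phase.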